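`C=C/C=C/[c:5]1o[cH:1][cH:2][cH:8]1.N#C[C:9](C#N)=[CH2:4]`

Take the ring of six reacting atoms at the saddle point: C5, C8, C2, C1, C9 and C4. Here is the step as drawn: `C=C/C=C/[c:5]1o[cH:1][cH:2][cH:8]1.N#C[C:9](C#N)=[CH2:4]>>C=C/C=C/[C@:5]12O[C@H:1]([CH:2]=[CH:8]1)[C:9](C#N)(C#N)[CH2:4]2`.

As drawn, from left to right, this step is a Diels-Alder reaction.

Read the structures with me. On the left, C5 and C1 are the two carbons beside the oxygen of a five-membered ring, and C5 carries an open chain with two double bonds of its own. In the partner, C4 is a methylene end and C9 bears two cyano groups. What must change? C5-C4 forms as a new bond, and so does C1-C9. C4-C9 drops to a single bond, C5-C8 and C2-C1 drop to single bonds, and C8-C2 rises to a double bond. The oxygen stays on both C5 and C1, so it bridges the new ring in the product.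

The saddle point and the minima on both sides were optimised at B3LYP-D3(BJ)/def2-SVP in the gas phase, and each other level here is a single point on those structures. So you have two questions. How high is the barrier at each level? And where does the reaction energy come out at each?

Before any energy, you need the convention: unless the sentence names something else, read every energy as electronic energy at B3LYP-D3(BJ)/def2-SVP in the gas phase and every barrier as measured from the separated molecules.

Start where the structures were found: the step has a 13.1 kcal/mol barrier in electronic energy above the separated molecules at B3LYP-D3(BJ)/def2-SVP in the gas phase. What does the first single point give? It gives a 21.6 kcal/mol barrier in electronic energy above the separated molecules at B3LYP/6-31G(d)//B3LYP-D3(BJ)/def2-SVP in the gas phase. And the second? There you get a 16.0 kcal/mol barrier in electronic energy above the separated molecules at B3LYP-D3(BJ)/def2-TZVP//B3LYP-D3(BJ)/def2-SVP in the gas phase.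

Now weigh the two sides of the step against each other. The structures' own level gives a reaction energy that comes to -1.1 kcal/mol in electronic energy between the separate, relaxed molecules of the two sides at B3LYP-D3(BJ)/def2-SVP in the gas phase. From the first single point you have a reaction energy that comes to 6.3 kcal/mol in electronic energy between the separate, relaxed molecules of the two sides at B3LYP/6-31G(d)//B3LYP-D3(BJ)/def2-SVP in the gas phase. The second single point yields a reaction energy that comes to 2.6 kcal/mol in electronic energy between the separate, relaxed molecules of the two sides at B3LYP-D3(BJ)/def2-TZVP//B3LYP-D3(BJ)/def2-SVP in the gas phase.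

How large is each shift in the barrier, then? Take the levels in the same order. Set against B3LYP-D3(BJ)/def2-SVP, B3LYP/6-31G(d)//B3LYP-D3(BJ)/def2-SVP raises the barrier, counted from the separated molecules, by 8.5 kcal/mol; both barriers are in electronic energy in the gas phase. And for the second single point, set against B3LYP-D3(BJ)/def2-SVP, B3LYP-D3(BJ)/def2-TZVP//B3LYP-D3(BJ)/def2-SVP raises the barrier, counted from the separated molecules, by 2.9 kcal/mol; both barriers are in electronic energy in the gas phase. Outside that comparison, ωB97M-V/def2-TZVP, which benchmarks usually find more accurate, gives this step a barrier of 14.0 kcal/mol and a reaction energy of -10.0 kcal/mol on the same geometries. In electronic energy the step is therefore downhill, not uphill.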